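`CC(C)(C)[CH:2]=[C:3]=O.CC(Cl)=[C:1]=[O:4]`

Notes to self on the ketene pair. A tert-butyl group sits directly on C2, the terminal carbon of one ketene, and C2 also carries a hydrogen. Next to C2 stands C3, the central carbon of that ketene, with its oxygen. In the other ketene, C1 is the central carbon and O4 is its oxygen. The carbon on the far side of C1 carries a chlorine and a methyl group. The step as drawn is `CC(C)(C)[CH:2]=[C:3]=O.CC(Cl)=[C:1]=[O:4]>>C/C(Cl)=[C:1]1/[C@H:2](C(C)(C)C)[C:3](=O)[O:4]1`.

The step drawn here, read from left to right, is a [2+2] cycloaddition of two ketenes to a 4-alkylidene beta-lactone (the diketene type).

Reading the drawing: two bonds form, C2-C1 and C3-O4. C2-C3 drops to a single bond, and C1-O4 drops to a single bond. The drawn product holds a four-membered ring with one oxygen and three carbons. C1, C2, C3 and O4 are its members. C3 keeps its own oxygen as the ring carbonyl, and C1 keeps its double bond to the carbon with the chlorine and the methyl group, now outside the ring. C2 ends up as the stereocentre of the ring.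

From the structures, the two ketenes should play complementary roles. The forecaster reasoned that the alkyl group would make C2 the nucleophilic site. It thought that the chlorine and the ketene's own polarization would make C1 the electrophilic site. Attack of C2 on C1 should push negative charge onto O4 and leave cationic character on C3. O4 would then swing in and close the ring at C3. The forecaster concluded that C2-C1 would form first and C3-O4 later, on a path of two stages. It judged that the transition state would be early, with only C2-C1 partly formed and C3-O4 still long. The forecaster guessed a value for the barrier from the pairing of a good donor with a good acceptor. It reasoned that the tert-butyl group near the forming bond would raise that barrier somewhat.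

Now leave the drawing and follow the path from the reactant end. Convention first: the level is B3LYP-D3(BJ)/def2-SVP in the gas phase and the energies are given in electronic energy, unless something else is named; a barrier is counted from the complex of the two partners. Likewise, charges are IAO charges and bond orders are Wiberg bond orders in the IAO basis.

Where along the path does the energy peak? The transition state comes at 42% of the stretch of the path in which the bonds change. The climb to that point comes out as a 21.2 kcal/mol barrier in electronic energy above the complex of the two partners at B3LYP-D3(BJ)/def2-SVP in the gas phase. Beside it stands a 21.3 kcal/mol barrier in electronic energy above the complex of the two partners at ωB97M-V/def2-TZVP//B3LYP-D3(BJ)/def2-SVP in the gas phase. The blind forecast of 15.0 kcal/mol for the barrier in electronic energy above the complex of the two partners at B3LYP-D3(BJ)/def2-SVP in the gas phase came out 6.2 kcal/mol too low. On where the saddle point sits, the blind forecast that the transition state would be early holds: judged by how far the bond changes have come, the transition state is early.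

Past the transition state, what do the two forming contacts look like? Keep an eye on the distance and the bond order of each one. At 51% of the stretch of the path in which the bonds change the electronic energy at B3LYP-D3(BJ)/def2-SVP in the gas phase is 20.1 kcal/mol above the complex of the two partners, with C2-C1 at 1.67 Å (bond order 0.75), C3-O4 at 2.29 Å (0.20).

Do the two bonds change together or one after the other? Three things answer that, so take them in turn. At the transition state, C2-C1 is further along than C3-O4. C2-C1 reaches half of its change at 37% of the stretch of the path in which the bonds change, and C3-O4 reaches half of its change at 69% of that stretch. The blind forecast that C2-C1 would change before C3-O4 along the path holds: along the path C3-O4 lags behind C2-C1. Then the overall shape of the path: the forecast that the path would run in two stages does not hold: the path runs in one stage.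

Next, look at the same two contacts close to the far edge of the stretch, and compare them with the pair of values noted above. At 98% of the stretch of the path in which the bonds change the electronic energy at B3LYP-D3(BJ)/def2-SVP in the gas phase is 7.1 kcal/mol below the complex of the two partners, with C2-C1 at 1.52 Å (bond order 0.97), C3-O4 at 1.43 Å (0.91). Note that the point at 98% of that stretch is not the path's end: its energy stands 24.8 kcal/mol above the minimum at the product end of the path. The calculation gives a reaction energy of -31.9 kcal/mol in electronic energy between the minima at the two ends of the path at B3LYP-D3(BJ)/def2-SVP in the gas phase.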